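In `C[C:6](C)=[C:3]=O.O=[C:1]=[CH:8]C(F)(F)F>>C[C:6]1(C)[C:3](=O)[C@@H:8](C(F)(F)F)[C:1]1=O`, two methyl groups sit on C6, and a trifluoromethyl group and a hydrogen sit on C8.

The step drawn here, read from left to right, is a [2+2] cycloaddition of two ketenes to a cyclobutane-1,3-dione.

What is each molecule? In the ketene with the two methyl groups, C6 is double-bonded to C3, and C3 carries an oxygen. In the ketene with the trifluoromethyl group, C8 is double-bonded to C1, and C1 carries an oxygen.

Which bonds form? Two bonds form, and each joins one ketene to the other. C6-C1 closes between the carbon with the two methyl groups and the carbonyl carbon of the partner. C3-C8 is the new bond between the remaining carbonyl carbon and the carbon with the trifluoromethyl group.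

Which bonds change within each ketene? C6-C3 drops to a single bond, and C8-C1 drops to a single bond.

What does the product look like? Its ring has four carbons. C3 and C1 are ketone carbons opposite each other, with C8 between them on one side and C6 on the other. C8 is drawn with a stereo mark, but it is not a stereocentre, since only the labels tell C3 from C1.

Every structure stays as optimised in the gas phase; a solvent model changes the energy alone; the level is B3LYP-D3(BJ)/def2-SVP throughout, and the kind of energy is electronic; the zero of every barrier is the separated molecules. For this step the calculation gives a barrier of 9.1 kcal/mol in the gas phase and of 5.0 kcal/mol in a conductor-like polarizable continuum model of toluene: a change of -4.1 kcal/mol. Looking at all 51 counted steps of this class, a median shift of -2.5 kcal/mol is found, and a span of -3.5 kcal/mol to -1.7 kcal/mol for eight of ten; this step, itself counted, lies below that span. With a further step of the class in view, take 2.5 kcal/mol off the value in the gas phase, and the result estimates that step's barrier in the conductor-like model of toluene; that estimate has a margin of 1.0 kcal/mol, the farthest that the span runs from its median; the margin is on the shift alone, not on how true the continuum model is. This step's barrier by the rule is 9.1 kcal/mol less 2.5 kcal/mol, which is 6.6 kcal/mol; in the conductor-like model of toluene the calculation finds 5.0 kcal/mol, a distance of 1.6 kcal/mol, outside the margin; had nothing been taken off, 4.1 kcal/mol would lie between the two.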